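Let us put the step on the board: `COC(=O)c1ccc([C:1]2=[C:6](C)[CH2:8]S[CH2:4]2)cc1>>COC(=O)c1ccc(-[c:1]2[c:6](C)[cH:8]s[cH:4]2)cc1.[H][H]`.

We have one bond to make and two to break: H8-H4 forms, H8-C8 breaks and C4-H4 breaks. The step drawn here, read from left to right, is a loss of dihydrogen from a five-membered ring (a 1,4-elimination across the ring).

Let us walk around the ring as drawn. C1 carries the benzene ring with the ester group, C6 carries the methyl group, and a double bond joins C1 and C6. C8 and C4 are the two methylene carbons, and each of them is bonded to the sulfur, so the ring has five atoms: C1, C6, C8, sulfur and C4. Each methylene carbon gives up one hydrogen, H8 from C8 and H4 from C4, and those two hydrogens leave as one molecule. On the product side, C6-C1 drops to a single bond, C8-C6 rises to a double bond and C1-C4 rises to a double bond.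

The drawing stops there, and the energies remain open. How high is the saddle point of this step? And how far does that number differ from one level to the next?

We locate the saddle point and the minima on both sides at B3LYP-D3(BJ)/def2-SVP. Every other level here is a single point on those geometries. For what comes next, the level is B3LYP-D3(BJ)/def2-SVP in the gas phase, the energies are given in electronic energy and a barrier is counted from the reactant at its lowest located minimum, unless something else is named.

We start with the level whose name differs from the reference in its basis set alone. With B3LYP-D3(BJ)/def2-SVP as the reference, B3LYP-D3(BJ)/6-31G(d)//B3LYP-D3(BJ)/def2-SVP gives a barrier, counted from the reactant at its lowest located minimum, that is 4.1 kcal/mol higher, in electronic energy in the gas phase. Next comes the level that differs from the reference in both functional and basis set. With B3LYP-D3(BJ)/def2-SVP as the reference, PBE0-D3(BJ)/def2-TZVP//B3LYP-D3(BJ)/def2-SVP moves the barrier, counted from the reactant at its lowest located minimum, by no more than 0.6 kcal/mol, in electronic energy in the gas phase: the two values count as about the same.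

And the barriers themselves, level by level? With the saddle point and the minima on both sides kept as optimised at B3LYP-D3(BJ)/def2-SVP, the barrier in electronic energy above the reactant at its lowest located minimum in the gas phase comes to 59.2 kcal/mol at B3LYP-D3(BJ)/def2-SVP, 63.3 kcal/mol at B3LYP-D3(BJ)/6-31G(d) and 58.6 kcal/mol at PBE0-D3(BJ)/def2-TZVP.

Now we turn from the saddle point to the two ends of the path, with the dihydrogen counted as a molecule of its own. How much energy lies between the two sides? The calculation gives a 16.1 kcal/mol reaction energy at B3LYP-D3(BJ)/def2-SVP in the gas phase, in electronic energy, between the separate, relaxed molecules of the two sides. Beside it we write an 18.5 kcal/mol reaction energy at B3LYP-D3(BJ)/6-31G(d)//B3LYP-D3(BJ)/def2-SVP in the gas phase, in electronic energy, between the separate, relaxed molecules of the two sides. The third entry on the board is a 17.0 kcal/mol reaction energy at PBE0-D3(BJ)/def2-TZVP//B3LYP-D3(BJ)/def2-SVP in the gas phase, in electronic energy, between the separate, relaxed molecules of the two sides.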